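`N[C:4](N)=[CH:8]/[CH:5]=[CH:7]/O`

Two amino groups sit on C4 and a hydroxyl group sits on C7, the two ends of the open four-carbon chain in `N[C:4](N)=[CH:8]/[CH:5]=[CH:7]/O>>N[C:4]1(N)[CH:8]=[CH:5][C@H:7]1O`. Sorted by what happens to the bonds, this step stands with steps that start from one molecule, from a public data set, recomputed alike, in which likewise a carbon-carbon bond forms, a carbon-carbon single bond becomes a double bond and two carbon-carbon double bonds become single bonds. The sorting looks at the changing bonds and at which of them share an atom, at nothing beyond in the molecule; the members hold up to 10 non-hydrogen atoms. The reactant is a diene with no ring: C4-C8 and C5-C7 are its double bonds, joined through the single bond C8-C5. C4 carries no hydrogen, while C8, C5 and C7 carry one each. Across C5-C7 the hydroxyl group is drawn trans to C8. The chain ends have to meet, and C4-C7 forms as a new single bond. C4-C8 drops to a single bond, C7-C5 drops to a single bond, and C8-C5 rises to a double bond. At the saddle point the reacting atoms form a ring of four atoms. In `N[C:4]1(N)[CH:8]=[CH:5][C@H:7]1O` a four-membered carbon ring is new: C4 is now a saturated carbon bearing both amino groups, and C7 is a stereocentre bearing the hydroxyl group and one hydrogen. Barriers from the minimum at the reactant end of the path, in electronic energy, in the gas phase, on geometries optimised at B3LYP-D3(BJ)/def2-SVP. At M06-2X/def2-TZVP this step's barrier is 43.1 kcal/mol, at ωB97M-V/def2-TZVP 41.4 kcal/mol: a move by -1.7 kcal/mol. Of its class 388 steps are computed alike: for them that move has a median of -1.5 kcal/mol, and eight of ten lie between -1.9 kcal/mol and -1.1 kcal/mol: this step lies inside that span. In eight of ten or more of these steps the class's median, added to the barrier at M06-2X/def2-TZVP, gave the barrier at ωB97M-V/def2-TZVP to within 0.4 kcal/mol: on a next step of the class computed alike allow for that much. If nothing is added, this step's barrier at M06-2X/def2-TZVP is 1.7 kcal/mol off the one at ωB97M-V/def2-TZVP; the sum with the median, 41.6 kcal/mol, is 0.2 kcal/mol off, within the allowance. The 388 steps counted include this step.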